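`CO[C:8]1=[C:7](C)[CH2:1]C[CH2:6]1>>CO[C:8]1=[CH:6]C[CH:1]=[C:7]1C.[H][H]`

`CC(=O)O[C:8]1=[C:7](C)[CH2:1]C[CH2:6]1>>CC(=O)O[C:8]1=[CH:6]C[CH:1]=[C:7]1C.[H][H]`

One class holds both reactions shown: taken from left to right as drawn, either one is a loss of dihydrogen from a five-membered ring (a 1,4-elimination across the ring).

In both reactions the left-hand side holds one molecule built on a five-membered carbon ring, and the right-hand side holds two molecules: a five-membered carbon ring and dihydrogen. On the left-hand side the ring runs from C8 to C7, on to C1, through an unlabelled methylene carbon to C6, and back to C8. C7 carries a methyl group, C1 carries H1, and C6 carries H6. H1-H6 is a new bond on the right-hand side, and H1-C1 and C6-H6 are gone. C1-C7 rises to a double bond, C8-C6 rises to a double bond, and C7-C8 drops to a single bond. The one group that differs stands on C8 on each side: the methoxy member has a methoxy group there, the acetoxy member an acetoxy group, each joined to C8 through an oxygen atom. C8 is thus itself an atom whose bonds change. It is also next to C6, one of the two carbons that carry a departing hydrogen on the left-hand side, whereas C7 stands between C8 and C1, the other such carbon.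

Neither the level nor the medium changes: each number is a reaction energy at B3LYP-D3(BJ)/def2-SVP in the gas phase; reaction energies are ranked with their signs, the more negative being the lower, and not ranked at 1.0 kcal/mol or less apart; right-hand side less left-hand side, taken between the separate, relaxed molecules of the two sides: that is either member's reaction energy; the four numbers rest on the structures optimised at B3LYP-D3(BJ)/def2-SVP, on which the harmonic frequencies are computed at the same level; in the free energies the temperature is 298.15 K and each molecule is an ideal gas at 1 atm; two product molecules have more free motion than the one reactant had, and only the free energy counts that gain of entropy.

In electronic energy the reaction energy of the methoxy member is 29.2 kcal/mol and that of the acetoxy member 32.7 kcal/mol: the methoxy member is lower in reaction energy by 3.5 kcal/mol.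

Taken in free energy, the reaction energy is 14.0 kcal/mol in the methoxy member's case and 17.0 kcal/mol in the acetoxy member's; the difference comes to 3.0 kcal/mol, and the lower value belongs to the methoxy member.

The acetoxy member's reaction energy less the methoxy member's equals the energy of an exchange on paper, in which the acetoxy member's reaction runs forwards and the methoxy member's backwards.

The shifts from electronic energy to free energy are -15.2 kcal/mol (the methoxy member) and -15.7 kcal/mol (the acetoxy member); the difference reads +3.5 kcal/mol in electronic energy and +3.0 kcal/mol in free energy and so changes by 0.5 kcal/mol.

The count for this class covers 247 pairs built from 215 reactions: signs aside, the median is 14.7 kcal/mol for a reaction energy's shift and 0.2 kcal/mol for a difference's change, and 0.4 kcal/mol bounds the change in eight pairs out of ten; ranking is possible in electronic energy for 97 pairs: in free energy the ranking comes out the same in 79, opposite in none, too close to call in 18; the pairs counted for the class include this pair.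

If a further pair from the class is to be judged, the difference in electronic energy serves as the estimate in free energy, to within 0.4 kcal/mol eight times out of ten; the ranking is kept in 79 of 97 ranked pairs; single reaction energies are shifted at least twice as much, 14.7 kcal/mol against 0.2 kcal/mol in the median; whether the harmonic treatment is right in itself, these counts do not say.

In this pair the difference changes by 0.5 kcal/mol, outside the rule's 0.4 kcal/mol; the ranking is the same both times: the methoxy member lies lower in electronic energy and in free energy.

How often such an estimate holds was counted on some computed cases of the class; for further cases it may hold less often.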